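`C=C/[CH:4]=[N+:3](/C)[O-:8].CO/[CH:9]=[CH:6]/C>>C=C[C@@H:4]1[N:3](C)[O:8][C@@H:6](C)[C@@H:9]1OC`

`C=C/[CH:4]=[N+:3](/C)[O-:8].C/[CH:6]=[CH:9]/CO>>C=C[C@H:4]1[N:3](C)[O:8][C@H:6](C)[C@H:9]1CO`

As drawn, from left to right, either reaction is a 1,3-dipolar cycloaddition of a nitrone to an alkene.

Same in both: the nitrone. C4 carries a vinyl group and is double-bonded to N3, N3 carries a methyl group and the formal positive charge, and O8 carries the formal negative charge. Also the same: alkene carbon C6 carries a methyl group, and C9-C6 is the double bond. The two reactions differ at C9. In the methoxy member, C9 carries a methoxy group, joined through its oxygen. In the hydroxymethyl member, C9 carries a hydroxymethyl group, joined through its carbon. This group is the one change, and it sits directly on an atom that gains a bond. Two new bonds form in both reactions: C4-C9 and O8-C6. No bond breaks outright. C4-N3 drops to a single bond, and C9-C6 drops to a single bond. Each product is a five-membered ring made of N3, O8, C6, C9 and C4. The ring has the vinyl group on C4, a methyl group on N3 and a methyl group on C6. C9 has the methoxy group in one product and the hydroxymethyl group in the other.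

The energies at both levels rest on the geometries optimised at B3LYP-D3(BJ)/def2-SVP; at 1.0 kcal/mol or less a gap counts as too close to call; the kind of energy and the medium stay the same throughout: electronic energy, in the gas phase; the zero of both barriers is the separated molecules.

At B3LYP-D3(BJ)/def2-SVP one finds a barrier of 19.5 kcal/mol for the methoxy member and of 13.4 kcal/mol for the hydroxymethyl member; the hydroxymethyl member's is the lower by 6.1 kcal/mol.

At ωB97M-V/def2-TZVP the calculation gives 24.7 kcal/mol for the methoxy member and 17.3 kcal/mol for the hydroxymethyl member; the gap is 7.4 kcal/mol, and the lower barrier is the hydroxymethyl member's.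

The change from B3LYP-D3(BJ)/def2-SVP to ωB97M-V/def2-TZVP moves the methoxy member's barrier by +5.2 kcal/mol and the hydroxymethyl member's by +3.9 kcal/mol; taken as the hydroxymethyl member's barrier less the methoxy member's, the gap is -6.1 kcal/mol at B3LYP-D3(BJ)/def2-SVP and -7.4 kcal/mol at ωB97M-V/def2-TZVP, a move of 1.3 kcal/mol.

With 340 pairs of 432 reactions of this class counted, a single barrier moves by a median of 5.3 kcal/mol, the gap of a pair by a median of 0.6 kcal/mol, signs left aside; eight of ten gaps stay within 1.0 kcal/mol; of the 249 pairs with a called gap at B3LYP-D3(BJ)/def2-SVP the order is the same at ωB97M-V/def2-TZVP for 214, the other way round for 1 and too close to call for 34; this pair is among those counted.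

As for a further pair of this class, the gap at ωB97M-V/def2-TZVP is estimated as the gap at B3LYP-D3(BJ)/def2-SVP, plus or minus 1.0 kcal/mol in eight cases of ten; a barrier by itself moves by 5.3 kcal/mol in the median, at least twice as far as a gap (0.6 kcal/mol); how true either level is lies outside these numbers.

This pair's gap moves by 1.3 kcal/mol, beyond the allowance of 1.0 kcal/mol; the pair's order holds: the hydroxymethyl member has the lower barrier at B3LYP-D3(BJ)/def2-SVP and at ωB97M-V/def2-TZVP.

How often such an estimate holds was counted on some computed cases of the class; for further cases it may hold less often.

Each member's transition state is the endo one; the exo paths are not compared here. Endo and exo go by the alkene's methyl group here, and not by the group that is varied.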